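Look first at which groups sit on the reacting atoms in `COC[C:4](C1CCC1)=[O+:1][BH3-:5]>>COC[C@@H:4](C1CCC1)[O:1][BH2:5]`. C4 carries a methoxymethyl group and a cyclobutyl ring, and it is drawn double to O1, which bears a positive charge. O1 is joined to B5, which bears a negative charge and holds three hydrogens, H5 among them. Which bonds must change? H5-C4 forms, B5-H5 breaks, and C4-O1 drops to a single bond.

As drawn, from left to right, this step is a hydride shift from boron to carbon in the Lewis adduct of a borane and a carbonyl compound.

What would you expect from the structures alone? The forecaster reasoned that H5 was already held next to an electrophilic C4. It expected the charge separation of the adduct to ease along the way. The forecaster thought the two alkyl-like groups would make C4 somewhat less electrophilic than an aldehyde carbon. As for the energy of the whole step, the forecaster reasoned that a weak boron-hydrogen bond and a carbonyl pi bond would be traded for a strong carbon-hydrogen bond and a stronger boron-oxygen bond. It expected the formal charges to vanish and the product to lie below the adduct.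

So how high is the barrier? Unless something else is named, an energy here is an electronic energy at ωB97M-V/def2-TZVP on geometries from B3LYP-D3(BJ)/def2-SVP in the gas phase, and a barrier is counted from the reactant at its lowest located minimum. You start from the bare electronic energy, where the calculation gives a 14.7 kcal/mol barrier in electronic energy above the reactant at its lowest located minimum at ωB97M-V/def2-TZVP//B3LYP-D3(BJ)/def2-SVP in the gas phase. The blind forecast of 12.0 kcal/mol for the barrier in electronic energy above the reactant at its lowest located minimum at ωB97M-V/def2-TZVP//B3LYP-D3(BJ)/def2-SVP in the gas phase was 2.7 kcal/mol too low.

Now walk through the kinds of energy, one at a time. The first stop is a 13.6 kcal/mol barrier in electronic energy with zero-point energy above the reactant at its lowest located minimum at ωB97M-V/def2-TZVP//B3LYP-D3(BJ)/def2-SVP in the gas phase. Next comes a 13.6 kcal/mol barrier in enthalpy above the reactant at its lowest located minimum at ωB97M-V/def2-TZVP//B3LYP-D3(BJ)/def2-SVP in the gas phase.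

The free energy of activation is the free energy of the saddle point minus that of the reactant, the quantity that enters a rate constant. With harmonic vibrations, you get a 13.3 kcal/mol barrier in free energy (harmonic, 1 atm) above the reactant at its lowest located minimum at ωB97M-V/def2-TZVP//B3LYP-D3(BJ)/def2-SVP in the gas phase. Treat the low modes differently and you reach a 13.6 kcal/mol barrier in free energy (low modes after Grimme, 1 atm) above the reactant at its lowest located minimum at ωB97M-V/def2-TZVP//B3LYP-D3(BJ)/def2-SVP in the gas phase.

What about the standard state? The harmonic treatment now yields a 13.3 kcal/mol barrier in free energy (harmonic, 1 M) above the reactant at its lowest located minimum at ωB97M-V/def2-TZVP//B3LYP-D3(BJ)/def2-SVP in the gas phase. The low-mode treatment yields a 13.6 kcal/mol barrier in free energy (low modes after Grimme, 1 M) above the reactant at its lowest located minimum at ωB97M-V/def2-TZVP//B3LYP-D3(BJ)/def2-SVP in the gas phase.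

From where do you count? Every barrier so far starts at the reactant's lowest minimum. The minimum at the reactant end of the path is a starting point of its own, and from there you find a 10.6 kcal/mol barrier in electronic energy above the minimum at the reactant end of the path at ωB97M-V/def2-TZVP//B3LYP-D3(BJ)/def2-SVP in the gas phase.

Where does the step lead? The calculation finds a reaction energy of -32.6 kcal/mol in electronic energy between the separate, relaxed molecules of the two sides at ωB97M-V/def2-TZVP//B3LYP-D3(BJ)/def2-SVP in the gas phase. The blind forecast of -33.0 kcal/mol for the reaction energy in electronic energy between the separate, relaxed molecules of the two sides at ωB97M-V/def2-TZVP//B3LYP-D3(BJ)/def2-SVP in the gas phase was 0.4 kcal/mol too low, which counts as a hit.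

The path shows a reaction energy of -35.6 kcal/mol in electronic energy between the minima at the two ends of the path at ωB97M-V/def2-TZVP//B3LYP-D3(BJ)/def2-SVP in the gas phase.

It also shows a reaction energy of -35.2 kcal/mol in electronic energy between the minima at the two ends of the path at B3LYP-D3(BJ)/def2-SVP in the gas phase.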